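The first thought on seeing these structures would go to the six-membered ring and to what has to leave it. The step as drawn is `CC[C:2]1=[C:8](OC)[CH2:7][O:1][C:3](=O)[CH2:6]1>>CC[C:2]([C:8](OC)=[CH2:7])=[CH2:6].O=[C:3]=[O:1]`. The step drawn here, read from left to right, is a retro-hetero-Diels-Alder loss of carbon dioxide from a 3,6-dihydro-2-pyranone to a diene.

Read the drawing atom by atom. The ring runs C2, C8, C7, O1, C3, C6 and back to C2. C2 carries the ethyl group and C8 the methoxy group, and those two carbons share the ring double bond. C3 is the carbonyl carbon, O1 is bonded to C3 and C7, and C6 and C7 are the two ring methylene carbons. Two bonds break, C6-C3 and C7-O1. C6-C2 and C8-C7 rise to double bonds, C2-C8 drops to a single bond, and O1-C3 rises to a double bond. Carbon dioxide leaves with O1, C3 and the carbonyl oxygen. The diene keeps the ethyl and methoxy groups side by side on its two inner carbons.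

The forecaster reasoned that the methoxy group on C8 should help the break at C7-O1. It reasoned, mistakenly, that the lone pair of that oxygen should stabilise positive character growing on C7; in fact the methoxy group sits on the middle carbon of the allyl unit C7-C8-C2, where its lone pair cannot delocalise that charge. The forecaster judged that C7-O1 would break comparatively easily. C6-C3 was thought to be a plain carbon-carbon scission with little help from the ethyl group. The forecaster expected that bond to be the more stretched of the two at the transition state; it expected C7-O1 to be somewhat shorter. The forecaster argued that with two sigma bonds lost in one event the saddle point should lie on the product side. It concluded that the transition state would be late, with both bonds substantially broken. The forecaster thought that the supposed methoxy assistance should take a little off the barrier.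

A chemist reading the result wants three things from the calculation: how long the two breaking bonds get, how the bonds stand at the saddle point, and how high the climb is. The calculation locates that saddle point with a single imaginary frequency of 481i cm-1.

The carbon-carbon bond of the ring has C6-C3 at 1.52 Å at the reactant end of the path and C6-C3 at 1.70 Å at the transition state. The forecast of 2.25 Å for C6-C3 was 0.55 Å too long. The other breaking bond has C7-O1 at 1.43 Å at the reactant end of the path and C7-O1 at 2.18 Å at the transition state. The forecast of 2.02 Å for C7-O1 was 0.16 Å too short.

For the progress of the bonds, the charges are IAO charges and the bond orders are of Wiberg's kind, in the IAO basis, at B3LYP-D3(BJ)/def2-SVP. The two breaking bonds stand at C6-C3 with a bond order of 0.70 at the transition state and C7-O1 with a bond order of 0.29. The bonds that end up double have C6-C2 with a bond order of 1.22, C8-C7 with a bond order of 1.43 and O1-C3 with a bond order of 1.47. The old ring double bond stands at C2-C8 with a bond order of 1.33. C6-C3 has made 28% of its change in bond order, and C7-O1 has made 69% of its change in bond order. The two breaking bonds have made 48% of their change in bond order on average. The blind forecast that the transition state would be late does not hold: the saddle point is central.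

The motion across the saddle point comes next. Of the stretching of the two breaking bonds in the imaginary mode, C7-O1 makes up 58%. Along the path the bonds change in one stage, and along the path C7-O1 changes before C6-C3. The step has a synchronicity of 0.58 at the transition state.

That leaves the energy of the step. Barriers are counted from the reactant at its lowest located minimum; unless something else is named they are given in electronic energy, in the gas phase, at ωB97M-V/def2-TZVP//B3LYP-D3(BJ)/def2-SVP. For the whole step the calculation has a reaction energy of -2.3 kcal/mol in electronic energy between the separate, relaxed molecules of the two sides at ωB97M-V/def2-TZVP//B3LYP-D3(BJ)/def2-SVP in the gas phase. Getting over the saddle point takes a 42.6 kcal/mol barrier in electronic energy above the reactant at its lowest located minimum at ωB97M-V/def2-TZVP//B3LYP-D3(BJ)/def2-SVP in the gas phase. The blind forecast of 37.0 kcal/mol for the barrier in electronic energy above the reactant at its lowest located minimum at ωB97M-V/def2-TZVP//B3LYP-D3(BJ)/def2-SVP in the gas phase was 5.6 kcal/mol too low.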